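Bonds to account for in `COC[C:3]1=[CH:7][CH:1]=[CH:8][C@H:9]1[SiH3:6]>>COC[C@:3]1([SiH3:6])[CH:7]=[CH:1][CH:8]=[CH:9]1`: Si6-C3 has to form and Si6-C9 has to break. As drawn, from left to right, this step is a [1,5]-sigmatropic shift of a silyl group around a cyclopentadiene ring.

Reading the drawing now. The ring has five members, all carbon. C9 is the one saturated ring carbon, and it carries the silyl group and a hydrogen. C3, bonded directly to C9, carries the methoxymethyl group and ends up holding both groups. Around the ring, C3-C7 and C1-C8 drop to single bonds, while C7-C1 and C9-C8 rise to double bonds.

Open points: how stretched are the two silicon-carbon bonds at the saddle point? Has one of them come further than the other? What happens to the charge on the silicon and on the two ring carbons? How high is the climb, and where does the step end?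

Lengths come first. The two ends of the path have Si6-C9 measuring 1.91 Å at the reactant end of the path and Si6-C3 measuring 1.94 Å at the product end of the path. The optimised saddle point has 2.19 Å for Si6-C3 and 2.15 Å for Si6-C9 at the transition state.

For the next questions, the bond orders are of Wiberg's kind, in the IAO basis and the charges are IAO charges, at B3LYP-D3(BJ)/def2-SVP. How far has each bond come? The transition state has Si6-C3 with a bond order of 0.38 at the transition state and Si6-C9 with a bond order of 0.45. Si6-C3 has made 47% of its change in bond order, and Si6-C9 has made 49% of its change in bond order. Has one bond moved on further than the other? Si6-C9 and Si6-C3 are about equally far along at the transition state. Where between reactant and product does this point lie? This is a central transition state, and the path has a single stage.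

Now the charges, atom by atom. The silicon shows a charge of 0.64 e on Si6 at the reactant end of the path and a charge of 0.69 e on Si6 at the transition state. The carbon it leaves shows a charge of -0.36 e on C9 at the reactant end of the path and a charge of -0.25 e on C9 at the transition state. The carbon it reaches shows a charge of 0.00 e on C3 at the reactant end of the path and a charge of -0.09 e on C3 at the transition state.

What motion takes the silicon across? The saddle point has a single imaginary frequency of 313i cm-1, and of the stretching of the two forming and breaking bonds in the imaginary mode, Si6-C3 makes up 52%.

Energies last. Note for later: what follows is electronic energy at B3LYP-D3(BJ)/def2-TZVP on geometries from B3LYP-D3(BJ)/def2-SVP in the gas phase, with each barrier counted from the reactant at its lowest located minimum, wherever nothing else is named. How high is the climb? The calculation gives a barrier that comes to 14.1 kcal/mol above the reactant at its lowest located minimum, in electronic energy at B3LYP-D3(BJ)/def2-TZVP//B3LYP-D3(BJ)/def2-SVP in the gas phase. Where does the step end? The path closes with a reaction energy of 2.9 kcal/mol between the reactant and the product, each at its lowest located minimum, in electronic energy at B3LYP-D3(BJ)/def2-TZVP//B3LYP-D3(BJ)/def2-SVP in the gas phase.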